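A ketone carbonyl, a hydroxyl group and a carbon-carbon double bond with two methyl groups on it sit on or next to the reacting atoms of `C[C:2](=O)[CH:9](O)/[C:5](C)=[CH:3]\C>>C[C:2](=O)[C:5]1(C)[CH:3](C)[CH:9]1O`. Steps of two public data sets, computed anew, with the same pattern of forming, breaking and order-changing bonds between the same elements make up its class. The reactant is an open chain of six carbons with one methyl branch. C2 is the carbonyl carbon of the ketone: it bears the oxygen, a methyl group and C9. C9 is the alcohol carbon: it bears the hydroxyl group and one hydrogen, and it stands between C2 and the alkene carbon C5. C5 bears a methyl group and is double-bonded to C3, the other alkene carbon, which bears one hydrogen and a methyl group. Four carbons take part in the change: C2, C9, C5 and C3. Two bonds form, C9-C3 and C2-C5, and one breaks, C9-C2. In the same step C5-C3 drops to a single bond. In the drawn structures each oxygen stays on its carbon and each hydrogen stays on its atom, and the methyl groups stay where they are. At the saddle point the reacting atoms form a ring of four atoms. The product is a cyclopropane, and its three-membered ring is made of C5, C3 and C9. The acetyl group, with C2 as its carbonyl carbon, now stands on C5, beside that carbon's methyl group. C3 now bears C9 as a new neighbour, and C9 keeps its hydroxyl group as a ring carbon.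
The geometries come from B3LYP-D3(BJ)/def2-SVP; the barriers, electronic energies in the gas phase, count from the minimum at the reactant end of the path. Between B3LYP/def2-SVP and B3LYP-D3(BJ)/def2-SVP this step's barrier moves by -0.5 kcal/mol: from 73.2 kcal/mol to 72.7 kcal/mol. For that change the class's median is -0.5 kcal/mol over 256 steps computed alike; eight of ten lie between -1.8 kcal/mol and +0.2 kcal/mol; this step lies inside that span. The class's median move, -0.5 kcal/mol, is small: what counts on a next step of this class computed alike is the allowance: the barrier at B3LYP/def2-SVP with the median added came within 1.3 kcal/mol of the barrier at B3LYP-D3(BJ)/def2-SVP in eight of ten or more of these steps. For this step too the sum came within the allowance: 72.7 kcal/mol, 0.0 kcal/mol from its barrier at B3LYP-D3(BJ)/def2-SVP; without the median added the miss is 0.5 kcal/mol; this step is one of the 256 steps counted.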